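I start with what is drawn. The imine `[H]/[N:9]=[CH:7]/C` has a methyl group and a hydrogen on C7, and N9 carries one hydrogen. The amide `N[CH:3]=[O:1]` has an amino group and a hydrogen on C3, and O1 is the carbonyl oxygen. The product is `C[CH:7]1[O:1][CH:3](N)[NH:9]1`.

I compare the two sides. N9 is bonded to C3 in the product, so N9-C3 forms. C7 is bonded to O1, so C7-O1 forms. C3-O1 drops to a single bond. C7-N9 drops to a single bond. The methyl group stays on C7, the amino group stays on C3, and the hydrogen stays on N9. No hydrogen moves. At the saddle point the reacting atoms N9, C3, O1 and C7 form a ring of four atoms.

Now I need an energy, and I fix the convention before I take one: the level is B3LYP-D3(BJ)/def2-SVP in the gas phase and the energies are given in electronic energy, unless something else is named; a barrier is counted from the separated molecules. The saddle point and the minima on both sides were optimised there, and every other level is a single point on those geometries.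

How high is the climb from the two free molecules to this four-atom ring? The calculation gives a 44.4 kcal/mol barrier in electronic energy above the separated molecules at B3LYP-D3(BJ)/def2-SVP in the gas phase.

What comes out when the same functional and basis set are kept and the dispersion term is left off? The calculation gives a 48.3 kcal/mol barrier in electronic energy above the separated molecules at B3LYP/def2-SVP//B3LYP-D3(BJ)/def2-SVP in the gas phase. I put the two side by side: at B3LYP-D3(BJ)/def2-SVP, in electronic energy, the D3(BJ) dispersion term lowers the barrier, counted from the separated molecules, by 3.9 kcal/mol.

One level is left, and it differs in functional and in basis set alike. What does it say for the same saddle point? Here the calculation gives a 45.4 kcal/mol barrier in electronic energy above the separated molecules at M06-2X/def2-TZVP//B3LYP-D3(BJ)/def2-SVP in the gas phase.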